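I start with what is drawn. The diene is `Cl/[CH:7]=[CH:5]/[CH:3]=[CH2:4]`, with chlorine on C7 and a methylene end at C4. The aldehyde of the pentafluorophenyl member is `Fc1c(F)c(F)c(C[CH:8]=[O:9])c(F)c1F`. The aldehyde of the 2-furyl member is `c1coc(C[CH:8]=[O:9])c1`. The carbonyl carbon C8 carries O9 and a methylene group in both. The varied ring hangs on that methylene. It touches no reacting atom; it stands one carbon away from C8. The whole step, drawn for the pentafluorophenyl member, is `Cl/[CH:7]=[CH:5]/[CH:3]=[CH2:4].Fc1c(F)c(F)c(C[CH:8]=[O:9])c(F)c1F>>Fc1c(F)c(F)c(C[C@@H:8]2[CH2:4][CH:3]=[CH:5][C@@H:7](Cl)[O:9]2)c(F)c1F`. Two bonds form: C4-C8 and C7-O9. A ring of six atoms closes, with oxygen in it. C3-C4, C5-C7 and C8-O9 drop to single bonds, and C3-C5 rises to a double bond.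

What would the swap do? The forecaster reasoned that the pentafluorophenyl ring would pull density from the carbonyl. The forecaster argued that C8 would then be more receptive to C4. It thought the ring would also stabilize the negative charge developing on O9. The forecaster thought the 2-furyl ring would slightly enrich the carbonyl. The forecaster judged that the intervening methylene would keep the gap between the members in check. The forecaster concluded that the pentafluorophenyl member would have the lower barrier.

The setting, unless another is named: electronic energy, ωB97M-V/def2-TZVP//B3LYP-D3(BJ)/def2-SVP, the gas phase, with a barrier measured from the separated molecules. The members are compared by their exo transition states, and the endo ones are left out. The blind forecast that the pentafluorophenyl member would have the lower barrier does not hold: the barrier in electronic energy above the separated molecules at ωB97M-V/def2-TZVP//B3LYP-D3(BJ)/def2-SVP in the gas phase for the 2-furyl member, 22.8 kcal/mol, is lower than that for the pentafluorophenyl member, 24.3 kcal/mol. Going from one member to the other, the barrier in electronic energy above the separated molecules at ωB97M-V/def2-TZVP//B3LYP-D3(BJ)/def2-SVP in the gas phase of the pentafluorophenyl member lies 1.5 kcal/mol above that of the 2-furyl member. For the size of that gap, the blind forecast of 2.0 kcal/mol for the gap by which the pentafluorophenyl member would lie below the other, both barriers taken in electronic energy above the separated molecules at ωB97M-V/def2-TZVP//B3LYP-D3(BJ)/def2-SVP in the gas phase, came out 3.5 kcal/mol too large.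

Now I look at each transition state. The varied ring hangs beyond C8. I take C4-C8, then C7-O9, and then how evenly they change. Bond orders are Wiberg bond orders in the IAO basis, at B3LYP-D3(BJ)/def2-SVP. The two members are about the same in the C4-C8 distance, the C7-O9 distance, the mean share of their change in bond order that the two forming bonds have made and the synchronicity, all at the transition state.

Inside each member I set the two forming bonds against each other. At the transition state of the pentafluorophenyl member, C7-O9 is less advanced than C4-C8. At the transition state of the 2-furyl member, C7-O9 is less advanced than C4-C8.

Where does the step end? The reaction energy in electronic energy between the separate, relaxed molecules of the two sides at ωB97M-V/def2-TZVP//B3LYP-D3(BJ)/def2-SVP in the gas phase for the 2-furyl member, -34.1 kcal/mol, and that for the pentafluorophenyl member, -34.2 kcal/mol, are about the same.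

One more pair of barriers remains to read. The barrier in electronic energy above the separated molecules at B3LYP-D3(BJ)/def2-SVP in the gas phase for the 2-furyl member, 17.7 kcal/mol, and that for the pentafluorophenyl member, 18.0 kcal/mol, are about the same.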